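What does it take for these two molecules to pass two hydrogens from one to the other, and what margin do I keep on a further step of the same sort?

Take the drawing: `C1O[C:5]1=[CH2:9].[H]/N=C\[NH:6][CH3:8]>>[H]/N=C\[N:6]=[CH2:8].C1O[CH:5]1[CH3:9]`. In the first molecule, C5 belongs to a three-membered ring with one oxygen and one methylene carbon, and the ring oxygen is bonded directly to C5. Outside the ring, C5 carries C9 as a methylene end through a double bond. In the second molecule, N6 bears H6 and the methyl carbon C8, one of whose hydrogens is H8. The third bond of N6 runs to a carbon that is double-bonded to a further nitrogen bearing its own hydrogen.

What changes in this step is this: two carbon-hydrogen bonds form, a carbon-hydrogen bond breaks, a hydrogen-nitrogen bond breaks, a carbon-nitrogen single bond becomes a double bond and a carbon-carbon double bond becomes a single bond; the class of this step holds steps that start from two molecules, taken from a public data set and computed anew, that share one pattern of such changes with it. For the class it counts which bonds change and which of them share an atom, nothing else in the molecules; no member has more than 10 non-hydrogen atoms.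

Now put the labels on those changes. H8 passes from C8 to C9: H8-C8 breaks and C9-H8 forms. H6 passes from N6 to C5: H6-N6 breaks and C5-H6 forms. C8-N6 rises to a double bond, and C5-C9 drops to a single bond. At the saddle point, C5, C9, H8, C8, N6 and H6 form a ring of six atoms. New in the products are the double bond that makes C8 a methylene end on N6, which now bears no hydrogen, and the two carbon-hydrogen bonds that give C5 its H6 and make C9 a methyl group holding H8.

In this class two molecules meet at the saddle point; level, geometries and harmonic frequencies: B3LYP-D3(BJ)/def2-SVP; ideal gases, 298.15 K, 1 atm each; barriers count from the separated molecules. From electronic to Gibbs free energy a barrier adds three changes: zero-point energy, thermal enthalpy, and entropy times minus the temperature. For this step the calculation gives 44.0 kcal/mol in electronic energy and 53.6 kcal/mol in free energy: its correction is +9.6 kcal/mol. The entropy term alone comes to +13.7 kcal/mol: at the saddle point two molecules move as one unit, and free motion has turned into vibration. +8.4 kcal/mol is the median correction over 51 of the class's steps, and +7.5 kcal/mol to +9.2 kcal/mol holds four in five of them; the step told here lies over that range. An estimate for a further step of the class: its electronic barrier and 8.4 kcal/mol on top, give or take 0.9 kcal/mol; at least four counted steps in five bear that out. Checked on this step itself: 52.4 kcal/mol from the rule, 53.6 kcal/mol from the calculation, a distance of 1.2 kcal/mol, outside the margin. With the geometries unchanged, a better level, ωB97M-V/def2-TZVP, gives this step an electronic barrier of 54.6 kcal/mol.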